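`C[N-:4][N+:5]#[C:7]C(F)(F)F.N#C[C:8](C#N)=[CH2:6]`

What does exchanging the trifluoromethyl group on C7 of `C[N-:4][N+:5]#[C:7]C(F)(F)F` for a 4-fluorophenyl group do to the cycloaddition with `[CH2:6]=[C:8](C#N)C#N`?

As drawn, the group that varies sits directly on C7, an atom that gains a bond. N5 links C7 to N4, and N4 bears a methyl group. In the alkene, C6 is a methylene end and C8 carries two cyano groups. C7-C6 forms, N4-C8 forms, N5-C7 drops from a triple to a double bond and C6-C8 drops to a single bond. The product `C[N:4]1[N:5]=[C:7](C(F)(F)F)[CH2:6][C:8]1(C#N)C#N` holds a five-membered ring, and `C[N:4]1[N:5]=[C:7](c2ccc(F)cc2)[CH2:6][C:8]1(C#N)C#N` holds the same ring with the aryl group on C7.

From these structures the forecaster reasoned that the aryl ring would conjugate with the linear reactant and raise its occupied frontier level. It reasoned further that this conjugation would be partly lost on bending toward the ring, which would mean a larger distortion for the aryl member. The forecaster reasoned that the trifluoromethyl group would offer no such conjugation. The forecaster expected its inductive pull to blunt C7 as a nucleophile, but it judged the reduced distortion and the larger driving force to outweigh that loss. The forecaster concluded that the trifluoromethyl member should have the lower barrier, by a margin that would be only the residue of two effects that largely cancel.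

Energies are given in electronic energy at ωB97M-V/def2-TZVP//B3LYP-D3(BJ)/def2-SVP in the gas phase, unless something else is named, and a barrier is counted from the separated molecules. The blind forecast that the trifluoromethyl member would have the lower barrier does not hold: the barrier in electronic energy above the separated molecules at ωB97M-V/def2-TZVP//B3LYP-D3(BJ)/def2-SVP in the gas phase for the 4-fluorophenyl member, -5.6 kcal/mol, is lower than that for the trifluoromethyl member, -1.4 kcal/mol. The blind forecast of 2.0 kcal/mol for the gap by which the trifluoromethyl member would lie below the other, both barriers taken in electronic energy above the separated molecules at ωB97M-V/def2-TZVP//B3LYP-D3(BJ)/def2-SVP in the gas phase, came out 6.2 kcal/mol too large.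

Going from the trifluoromethyl group to the 4-fluorophenyl group on C7, the barrier in electronic energy above the separated molecules at ωB97M-V/def2-TZVP//B3LYP-D3(BJ)/def2-SVP in the gas phase of the 4-fluorophenyl member lies 4.2 kcal/mol below that of the trifluoromethyl member. The barrier in electronic energy above the separated molecules at B3LYP-D3(BJ)/def2-SVP in the gas phase for the trifluoromethyl member, -7.4 kcal/mol, is higher than that for the 4-fluorophenyl member, -10.4 kcal/mol.

Now the two transition states, one bond at a time. For these, by bond order is meant the Wiberg bond order in the IAO basis, by charge the IAO charge, at B3LYP-D3(BJ)/def2-SVP. The transition state is early in both members. On average the two forming bonds stand at 15% of their change in bond order at the transition state of the trifluoromethyl member, and on average the two forming bonds stand at 10% of their change in bond order at the transition state of the 4-fluorophenyl member. The bond at the changed atom is C7-C6, and the other forming bond is N4-C8. Between these two, at the transition state of the trifluoromethyl member, N4-C8 is less advanced than C7-C6. At the end of the step, the reaction energy in electronic energy between the separate, relaxed molecules of the two sides at ωB97M-V/def2-TZVP//B3LYP-D3(BJ)/def2-SVP in the gas phase for the trifluoromethyl member, -66.9 kcal/mol, and that for the 4-fluorophenyl member, -67.3 kcal/mol, are about the same. Turning to C6, C8 and the balance between the bonds, the two members are about the same in the charge on C6, the charge on C8 and the synchronicity, all at the transition state.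

The atoms still to look at are C7 and N4. At the atom that bears the group, the charge on C7 at the transition state of the trifluoromethyl member, -0.08 e, is more negative than that at the transition state of the 4-fluorophenyl member, -0.01 e. At the nitrogen that closes the ring, the charge on N4 at the transition state of the trifluoromethyl member, -0.13 e, is more positive than that at the transition state of the 4-fluorophenyl member, -0.17 e.

How does the charge on N4 stand beside the barrier in this pair?

In this pair the lower barrier in electronic energy above the separated molecules at ωB97M-V/def2-TZVP//B3LYP-D3(BJ)/def2-SVP in the gas phase goes with the more negative charge on N4 at the transition state.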